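Look first at what sits on the reacting carbons. Both molecules are the same compound, a ketene that carries one methyl group and one ethyl group on its end carbon. The reaction as drawn is `CC[C:4](C)=[C:2]=O.CCC(C)=[C:1]=[O:7]>>CC/C(C)=[C:1]1\[C@@:4](C)(CC)[C:2](=O)[O:7]1`. The step drawn here, read from left to right, is a [2+2] cycloaddition of two ketenes to a 4-alkylidene beta-lactone (the diketene type).

In one molecule, C4 is the end carbon: it bears the methyl group and the ethyl group and is double-bonded to C2. C2 is the central carbon of that ketene, with C4 on one side and its own oxygen on the other. In the other molecule, the central carbon is C1 and its oxygen is O7. The end carbon on C1 has no label, and it also bears a methyl group and an ethyl group. C1, C2 and C4 carry no hydrogen, and no atom on either side of the drawing has a formal charge.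

Two bonds form. C4-C1 forms, joining the end carbon of one molecule to the central carbon of the other. C2-O7 forms, joining the central carbon of the C4 molecule to the oxygen of the C1 molecule. C4-C2 drops to a single bond, and C1-O7 drops to a single bond.

What is new in the product is a four-membered ring, running C1, C4, C2, O7 and back to C1. C4 now bears the methyl group, the ethyl group, C1 and C2, and it is drawn with a defined configuration. C2 bears its own oxygen as a carbonyl group and is joined to the ring oxygen O7. C1 bears O7 and C4 in the ring, and its double bond to the unlabelled carbon stands outside the ring.

Both barriers count from the separated molecules, at B3LYP-D3(BJ)/def2-SVP in the gas phase, with geometries and harmonic frequencies of that level; in this class two molecules meet at the saddle point. Zero-point energy is what a molecule's vibrations keep at absolute zero; a barrier takes in its change from starting point to saddle point. This reaction's barrier: 20.8 kcal/mol in electronic energy, 21.9 kcal/mol with zero-point energy; the correction is +1.1 kcal/mol. Over 272 counted reactions of the class: a median of +1.3 kcal/mol, +0.8 kcal/mol to +1.9 kcal/mol for four in five. Among these reactions a correction of +1.3 kcal/mol brought the electronic barrier to the one with zero-point energy, within a margin of 0.6 kcal/mol, in at least four cases in five. 20.8 kcal/mol plus 1.3 kcal/mol makes 22.1 kcal/mol; computed: 21.9 kcal/mol; the gap, 0.2 kcal/mol, lies inside the margin.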